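`[CH:5]#[N+:3][O-:1].C=CC(=O)[CH:4]=[CH2:9]>>C=CC(=O)[C@@H:4]1[CH:5]=[N:3][O:1][CH2:9]1` is the hydrogen member, and `Cl[C:5]#[N+:3][O-:1].C=CC(=O)[CH:4]=[CH2:9]>>C=CC(=O)[C@H:4]1[C:5](Cl)=[N:3][O:1][CH2:9]1` is the chloro member. One class holds both reactions shown: taken from left to right as drawn, either one is a 1,3-dipolar cycloaddition of a nitrile oxide to an alkene.

Both members start from the same ketone, with a vinyl group on either side of its carbonyl carbon, and in both the reacting atoms are C4 and C9 of one vinyl group and C5, N3 and O1 of the nitrile oxide. The left-hand side of the hydrogen member holds that ketone and the nitrile oxide with a hydrogen on C5. The left-hand side of the chloro member holds the ketone and the nitrile oxide with a chlorine on C5. Each right-hand side is one molecule with a five-membered ring of C4, C5, N3, O1 and C9, and the carbonyl group hangs on C4. In both reactions, the C5-C4 bond and the O1-C9 bond are new on the right-hand side. No bond is gone outright: C5-N3 is triple on the left and double on the right, and C4-C9 drops to a single bond. The formal charges on N3 and O1 are gone. The one group changed is the hydrogen or chlorine, and on both sides of each reaction it sits directly on C5, an atom whose bonds change.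

The reaction energies compared are electronic ones, for the gas phase; either member's reaction energy is a difference between the separate, relaxed molecules of the two sides: right-hand side less left-hand side; lower means more negative or less positive, and a lower member is named only where the two differ by more than 1.0 kcal/mol; the four numbers rest on the structures optimised at B3LYP-D3(BJ)/def2-SVP. The hydrogen member has a reaction energy of -44.5 kcal/mol at M06-2X/def2-TZVP, the chloro member one of -54.0 kcal/mol: a difference of 9.5 kcal/mol, and the chloro member lies lower. At ωB97M-V/def2-TZVP the hydrogen member shows a reaction energy of -46.8 kcal/mol, the chloro member one of -57.5 kcal/mol; the difference comes to 10.7 kcal/mol, and the lower value belongs to the chloro member. On paper, the chloro member's reaction forwards and the hydrogen member's backwards add up to an exchange, whose energy is the chloro member's reaction energy less the hydrogen member's. From M06-2X/def2-TZVP to ωB97M-V/def2-TZVP, -2.3 kcal/mol is the shift of the hydrogen member's reaction energy and -3.5 kcal/mol that of the chloro member's; with its sign, the difference is -9.5 kcal/mol before and -10.7 kcal/mol after the change, 1.2 kcal/mol apart. For this class the count runs over 865 pairs, which draw on 961 reactions: the median sizes are 4.3 kcal/mol for the shift of a reaction energy and 0.3 kcal/mol for the change of a difference; in eight pairs out of ten the change stays at 0.7 kcal/mol or less; ranking is possible at M06-2X/def2-TZVP for 595 pairs: at ωB97M-V/def2-TZVP the ranking comes out the same in 561, opposite in none, too close to call in 34; that count includes this pair. In the case of one more pair from this class, carry the difference at M06-2X/def2-TZVP over unchanged; eight times out of ten the difference at ωB97M-V/def2-TZVP lies within 0.7 kcal/mol of that; the ranking is kept in 561 of 595 ranked pairs; single reaction energies are shifted at least twice as much, 4.3 kcal/mol against 0.3 kcal/mol in the median; what is measured is the change of level, not the error of either level. For this pair the rule is off by 1.2 kcal/mol, a miss outside the 0.7 kcal/mol that covers eight pairs in ten; the chloro member stays the lower member, at M06-2X/def2-TZVP and at ωB97M-V/def2-TZVP.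

How often such an estimate holds was counted on some computed cases of the class; for further cases it may hold less often.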